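`C1CC1[C:7]([CH:9]=[CH2:2])=[CH2:6].O=C/[CH:5]=[CH:1]/Cl`

Notes to self, for when I meet this cycloaddition again. The ring in which everything happens runs C2, C9, C7, C6, C1, C5 and back to C2: at the saddle point the reacting atoms form a ring of six atoms, the approach is endo, and the diene is s-cis.

The diene is `C1CC1[C:7]([CH:9]=[CH2:2])=[CH2:6]`. C7 carries the cyclopropyl group, C2 and C6 are the two methylene ends, and C9 and C7 sit between them. The partner is `O=C/[CH:5]=[CH:1]/Cl`, with the aldehyde group on C5 and the chlorine on C1. The whole step is `C1CC1[C:7]([CH:9]=[CH2:2])=[CH2:6].O=C/[CH:5]=[CH:1]/Cl>>O=C[C@@H:5]1[CH2:2][CH:9]=[C:7](C2CC2)[CH2:6][C@H:1]1Cl`.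

Reading the bonds off the drawings: C2-C5 forms and C6-C1 forms. C2-C9 drops to a single bond, C7-C6 drops to a single bond, and C5-C1 drops to a single bond. C9-C7 rises to a double bond. The product `O=C[C@@H:5]1[CH2:2][CH:9]=[C:7](C2CC2)[CH2:6][C@H:1]1Cl` is a cyclohexene that keeps the cyclopropyl group on C7, with the aldehyde carbon on C5 next to the chlorine-bearing C1.

The saddle point and the minima on both sides were optimised at B3LYP-D3(BJ)/def2-SVP in the gas phase. Every other level below is a single point on those same geometries. What I want to have at hand: how high is the barrier at each level, what does each level give for the reaction energy, and how large is the shift of each barrier against the geometry's own level?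

Convention for the energies: barriers are counted from the separated molecules; unless something else is named they are given in electronic energy, in the gas phase, at B3LYP-D3(BJ)/def2-SVP.

Barriers. At the geometry's own level the step has a 7.5 kcal/mol barrier in electronic energy above the separated molecules at B3LYP-D3(BJ)/def2-SVP in the gas phase. Next in my order of levels comes a 17.9 kcal/mol barrier in electronic energy above the separated molecules at B3LYP/6-31G(d)//B3LYP-D3(BJ)/def2-SVP in the gas phase. Then the calculation yields a 12.5 kcal/mol barrier in electronic energy above the separated molecules at ωB97X-D/def2-SVP//B3LYP-D3(BJ)/def2-SVP in the gas phase. The fourth entry is a 15.9 kcal/mol barrier in electronic energy above the separated molecules at ωB97M-V/def2-TZVP//B3LYP-D3(BJ)/def2-SVP in the gas phase.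

Reaction energies, same order. The geometry's own level has a -47.9 kcal/mol reaction energy in electronic energy between the separate, relaxed molecules of the two sides at B3LYP-D3(BJ)/def2-SVP in the gas phase. The next value computed is a -38.4 kcal/mol reaction energy in electronic energy between the separate, relaxed molecules of the two sides at B3LYP/6-31G(d)//B3LYP-D3(BJ)/def2-SVP in the gas phase. After it I note a -55.3 kcal/mol reaction energy in electronic energy between the separate, relaxed molecules of the two sides at ωB97X-D/def2-SVP//B3LYP-D3(BJ)/def2-SVP in the gas phase. The remaining one is a -48.5 kcal/mol reaction energy in electronic energy between the separate, relaxed molecules of the two sides at ωB97M-V/def2-TZVP//B3LYP-D3(BJ)/def2-SVP in the gas phase.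

Now the shifts of the barrier, again in that order. Set against B3LYP-D3(BJ)/def2-SVP, B3LYP/6-31G(d)//B3LYP-D3(BJ)/def2-SVP raises the barrier, counted from the separated molecules, by 10.4 kcal/mol, both in electronic energy in the gas phase. Set against B3LYP-D3(BJ)/def2-SVP, ωB97X-D/def2-SVP//B3LYP-D3(BJ)/def2-SVP raises the barrier, counted from the separated molecules, by 5.0 kcal/mol, both in electronic energy in the gas phase. Set against B3LYP-D3(BJ)/def2-SVP, ωB97M-V/def2-TZVP//B3LYP-D3(BJ)/def2-SVP raises the barrier, counted from the separated molecules, by 8.4 kcal/mol, both in electronic energy in the gas phase.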